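Look at this step with me: `CO/[CH:1]=[CH:7]/[CH:4]=[O:3].Clc1ccc([CH:2]=[CH2:6])cc1>>CO[C@H:1]1[CH:7]=[CH:4][O:3][CH2:6][C@@H:2]1c1ccc(Cl)cc1`. The forecaster thought at once, mistakenly, that the methoxy group on C1 would make that carbon the electron-rich end of the conjugated chain; C1 is in fact the electron-poor end, and the methoxy group enriches C7 and O3. As drawn, from left to right, this step is a hetero-Diels-Alder reaction of a heterodiene with an alkene. Partner A is `CO/[CH:1]=[CH:7]/[CH:4]=[O:3]`, which bears C1, O3, C4 and C7, and partner B is `[CH2:6]=[CH:2]c1ccc(Cl)cc1`, which bears C2 and C6.

Now read the drawing. C1 carries the methoxy group, C2 carries the chloroaryl ring, C6 is the terminal methylene carbon and O3 is the carbonyl oxygen. Two bonds form, C1-C2 and O3-C6, and they close a six-membered ring. Within that ring C7-C4 rises to a double bond, while C1-C7, C4-O3 and C2-C6 drop to a single bond.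

What would you make of that from the structures alone? The forecaster reasoned that the chloroaryl group should stabilise positive charge on C2. It reasoned that C2 would carry partial cation character and, still mistaking C1 for the electron-rich end, that the methoxy group would donate from C1. The forecaster expected C1-C2 to form first and to be the advanced bond at the transition state. It expected O3-C6 to trail and to stay long, closing only on the way down to the product. So how would the saddle point look overall? The forecaster concluded that one advanced bond and one lagging bond would average to an intermediate degree of advancement, and it concluded that the transition state should be central.

And the height of the barrier? The forecaster reasoned that the two partners would be poorly matched electronically. It thought partner A should be a weak electrophile and partner B only a modest nucleophile. It reasoned that the carbonyl oxygen would be a reluctant terminus, and it expected no catalyst to help. It expected an entropic cost as well, for organising two molecules into a cyclic transition state.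

Now open the calculation. How long are the forming bonds at the saddle point? The optimised structure has C1-C2 measuring 2.17 Å at the transition state. The forecast of 2.10 Å for C1-C2 turned out 0.07 Å too short, which counts as a hit. For scale, the finished ring has C1-C2 measuring 1.55 Å at the product end of the path. Turn to the bond joining oxygen to the methylene carbon, where the saddle point shows O3-C6 measuring 1.85 Å at the transition state. The forecast of 2.60 Å for O3-C6 turned out 0.75 Å too long. The finished ring has O3-C6 measuring 1.42 Å at the product end of the path.

How far has the bonding come at that point? Bond orders are Wiberg bond orders in the IAO basis and charges are IAO charges, at B3LYP-D3(BJ)/def2-SVP. At the saddle point, partner A shows a C7-C4 bond order of 1.49 at the transition state, a C1-C7 bond order of 1.29 and a C4-O3 bond order of 1.36. Partner B shows a C2-C6 bond order of 1.34. The forming bonds show a C1-C2 bond order of 0.39 and an O3-C6 bond order of 0.50. C1-C2 stands at 41% of its change in bond order, and O3-C6 stands at 53% of its change in bond order. The forecast that C1-C2 would be the advanced bond does not hold: O3-C6 is ahead. On average the two forming bonds stand at 47% of their change in bond order. The blind forecast that the transition state would be central holds: the saddle point is central.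

Which way does charge move between the partners? In the calculation, partner A has taken up 0.07 e of charge at the transition state, and partner B has given up 0.07 e of charge at the transition state. On the frontier orbitals, the gap from the HOMO of partner B to the LUMO of partner A at B3LYP-D3(BJ)/def2-SVP, 4.9 eV, is smaller than the gap from the HOMO of partner A to the LUMO of partner B at B3LYP-D3(BJ)/def2-SVP, 5.4 eV.

What does all this cost you in energy? Unless something else is named, barriers are counted from the complex of the two partners and given in free energy (harmonic, 1 atm), in the gas phase, at PBE0-D3(BJ)/def2-TZVP//B3LYP-D3(BJ)/def2-SVP. The transition state computed for this step is the exo one; the endo one lies lower in energy. Start with the electronic cost of distorting the partners and letting them interact. The 18.9 kcal/mol of electronic energy to distort partner A, the 14.0 kcal/mol of electronic energy to distort partner B and the electronic interaction energy of -10.6 kcal/mol between them add up to the barrier of 22.3 kcal/mol in electronic energy above the separated molecules at B3LYP-D3(BJ)/def2-SVP in the gas phase. Past the saddle point comes a reaction energy that comes to -10.5 kcal/mol in free energy (harmonic, 1 atm) between the minima at the two ends of the path at PBE0-D3(BJ)/def2-TZVP//B3LYP-D3(BJ)/def2-SVP in the gas phase. And the barrier you came for? The calculation gives a 31.3 kcal/mol barrier in free energy (harmonic, 1 atm) above the complex of the two partners at PBE0-D3(BJ)/def2-TZVP//B3LYP-D3(BJ)/def2-SVP in the gas phase. The blind forecast of 32.0 kcal/mol for the barrier in free energy (harmonic, 1 atm) above the complex of the two partners at PBE0-D3(BJ)/def2-TZVP//B3LYP-D3(BJ)/def2-SVP in the gas phase turned out 0.7 kcal/mol too high, which counts as a hit.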